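In the azide `C[N:6]=[N+:9]=[N-:1]` a methyl group sits on N6, N9 stands in the middle of the chain with its formal positive charge, and the terminal N1, with its formal negative charge, is unsubstituted. In the alkyne `c1ccc(C[C:7]#[CH:8])nc1` the triple bond joins C7 and C8. C8 carries a hydrogen, and C7 carries a methylene link to a pyridine ring, attached at the ring carbon next to the ring nitrogen. N6 and C7 are thus the substituted ends of the two molecules, and N1 and C8 the unsubstituted ones. Each end of the azide bonds to one end of the alkyne, so two new bonds form and a ring of three nitrogens and two carbons closes.

The ends can be paired in two ways. On the path named substituted carbon at substituted nitrogen, `C[N:6]=[N+:9]=[N-:1].c1ccc(C[C:7]#[CH:8])nc1>>C[n:6]1[n:9][n:1][cH:8][c:7]1Cc1ccccn1`, N6-C7 and N1-C8 form, the two groups end up on neighbouring ring atoms, and the product is `Cn1nncc1Cc1ccccn1`. On the path named substituted carbon at terminal nitrogen, `C[N:6]=[N+:9]=[N-:1].c1ccc(C[C:7]#[CH:8])nc1>>C[n:6]1[n:9][n:1][c:7](Cc2ccccn2)[cH:8]1`, N6-C8 and N1-C7 form, and the product is `C[n:6]1[cH:8][c:7](Cc2ccccn2)[n:1][n:9]1`, with C8 and its hydrogen between the two substituted ring atoms.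

The forecaster reasoned that the group on C7 would act as a simple alkyl link, only weakly withdrawing through the methylene. The forecaster reasoned that the largest occupied-orbital coefficient of the alkyne would sit on C8. The forecaster argued, mistakenly, that the azide would have its largest occupied-orbital coefficient on N1 and its largest empty-orbital coefficient on N6; of the two ends, the substituted N6 in fact has the larger occupied-orbital coefficient and the terminal N1 the larger empty-orbital one. The forecaster thought that the two frontier-orbital pairings would be of comparable strength, and, from that mistaken picture of the azide, that the remaining electronic bias would join C8 to N6 and C7 to N1. The forecaster reasoned that the methyl group on N6 and the methylene on C7 would have to approach each other as N6-C7 formed. The forecaster reasoned that this approach would distort the transition structure, and that the pyridine ring would add to the effect. The forecaster judged that both effects would be small and would point the same way. The forecaster expected that the substituted carbon at terminal nitrogen path would have the lower barrier, and that the two barriers would lie close together.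

What follows is electronic energy at ωB97M-V/def2-TZVP on geometries from B3LYP-D3(BJ)/def2-SVP in the gas phase, with each barrier counted from the separated molecules, wherever nothing else is named. The blind forecast that the substituted carbon at terminal nitrogen path would have the lower barrier does not hold: the barrier in electronic energy above the separated molecules at ωB97M-V/def2-TZVP//B3LYP-D3(BJ)/def2-SVP in the gas phase on the substituted carbon at terminal nitrogen path, 20.4 kcal/mol, is higher than that on the substituted carbon at substituted nitrogen path, 18.7 kcal/mol. As to the size of the separation, the blind forecast of 1.5 kcal/mol for the gap by which the substituted carbon at terminal nitrogen path would lie below the other, both barriers taken in electronic energy above the separated molecules at ωB97M-V/def2-TZVP//B3LYP-D3(BJ)/def2-SVP in the gas phase, came out 3.2 kcal/mol too large.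

The transition states come next, and with them the progress of each new bond. By bond order is meant the Wiberg bond order in the IAO basis, at B3LYP-D3(BJ)/def2-SVP. On the substituted carbon at substituted nitrogen path the reacting atoms form a ring of five atoms at the transition state. The optimised structure shows 2.21 Å for N6-C7 and 2.15 Å for N1-C8 at the transition state of the substituted carbon at substituted nitrogen path. N6-C7 has made 21% of its change in bond order, and N1-C8 has made 23% of its change in bond order. At the transition state of the substituted carbon at substituted nitrogen path, N1-C8 and N6-C7 are about equally far along.

On the rival path the optimised structure shows 2.16 Å for N6-C8 and 2.21 Å for N1-C7 at the transition state of the substituted carbon at terminal nitrogen path. N6-C8 has made 23% of its change in bond order, and N1-C7 has made 21% of its change in bond order. N6-C8 and N1-C7 are about equally far along at the transition state of the substituted carbon at terminal nitrogen path. The transition state is early in both paths. Length by length, N6-C7 at the transition state of the substituted carbon at substituted nitrogen path, 2.21 Å, is longer than N1-C8, 2.15 Å, while N1-C7 at the transition state of the substituted carbon at terminal nitrogen path, 2.21 Å, is longer than N6-C8, 2.16 Å.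

Across the fork, the substituted carbon at substituted nitrogen path is favoured over the substituted carbon at terminal nitrogen path, of the paths computed. In numbers, the barrier in electronic energy above the separated molecules at ωB97M-V/def2-TZVP//B3LYP-D3(BJ)/def2-SVP in the gas phase of the substituted carbon at substituted nitrogen path lies 1.7 kcal/mol below that of the substituted carbon at terminal nitrogen path. Turning to the products, the reaction energy in electronic energy between the separate, relaxed molecules of the two sides at ωB97M-V/def2-TZVP//B3LYP-D3(BJ)/def2-SVP in the gas phase on the substituted carbon at terminal nitrogen path, -75.8 kcal/mol, and that on the substituted carbon at substituted nitrogen path, -76.0 kcal/mol, are about the same. How far the gap hangs on the method can be read from one further comparison: the barrier in electronic energy above the separated molecules at B3LYP-D3(BJ)/def2-SVP in the gas phase on the substituted carbon at terminal nitrogen path, 14.9 kcal/mol, is higher than that on the substituted carbon at substituted nitrogen path, 12.2 kcal/mol.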